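`C[C:9]#[C:8]C.C[S:7][OH:2]`

Trust nothing yet, and begin with what is drawn. Each alkyne carbon, C8 and C9, bears one methyl group, and the alkyne is symmetric as drawn. S7 bears a methyl group and O2, and O2 bears H2. As drawn, the reaction is `C[C:9]#[C:8]C.C[S:7][OH:2]>>C/[CH:9]=[C:8](\C)[S@@:7](C)=[O:2]`. As drawn, from left to right, this step is a syn addition of a sulfenic acid to an alkyne over five centres, giving the vinyl sulfoxide.

What has to happen can be read off both ends. C9-H2 forms, C8-S7 forms and O2-H2 breaks. C9-C8 is drawn triple on the left and double on the right, and S7-O2 single on the left and double on the right. So two bonds form and one breaks, all between two neutral molecules that start apart.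

Now the sceptic's question: how high is the saddle point between these ends? And what does a single figure for it actually mean? Which kind of energy is it, counted from where, and by which method? These have to be settled ahead of any figure. Here, energies are given in electronic energy at ωB97M-V/def2-TZVP//B3LYP-D3(BJ)/def2-SVP in the gas phase, unless something else is named, and a barrier is counted from the separated molecules.

On those terms, the saddle point carries a barrier of 17.0 kcal/mol in electronic energy above the separated molecules at ωB97M-V/def2-TZVP//B3LYP-D3(BJ)/def2-SVP in the gas phase.

Is that figure a property of the saddle point alone, or does it depend on the level that priced it? The test is to price one saddle point several ways. Keeping the structures of the saddle point and of the minima on both sides as B3LYP-D3(BJ)/def2-SVP gave them, the barrier in electronic energy above the separated molecules in the gas phase is 11.2 kcal/mol at B3LYP-D3(BJ)/def2-SVP, 17.5 kcal/mol at B3LYP/6-31G(d), 9.5 kcal/mol at PBE0-D3(BJ)/def2-TZVP, 16.2 kcal/mol at ωB97X-D/def2-SVP and 17.0 kcal/mol at ωB97M-V/def2-TZVP.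

How far does each stand from the level that produced the geometries? For the first comparison, with B3LYP-D3(BJ)/def2-SVP as the reference, B3LYP/6-31G(d)//B3LYP-D3(BJ)/def2-SVP gives a barrier, counted from the separated molecules, that is 6.3 kcal/mol higher, in electronic energy in the gas phase. For a second, with B3LYP-D3(BJ)/def2-SVP as the reference, PBE0-D3(BJ)/def2-TZVP//B3LYP-D3(BJ)/def2-SVP gives a barrier, counted from the separated molecules, that is 1.7 kcal/mol lower, in electronic energy in the gas phase. For a third, with B3LYP-D3(BJ)/def2-SVP as the reference, ωB97X-D/def2-SVP//B3LYP-D3(BJ)/def2-SVP gives a barrier, counted from the separated molecules, that is 5.0 kcal/mol higher, in electronic energy in the gas phase.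

One question remains open: where does the step lead? The path ends at the vinyl sulfoxide `C/[CH:9]=[C:8](\C)[S@@:7](C)=[O:2]`, with S7 bonded to C8 and the former H2 on C9. What separates that minimum from the one at the start?

The calculation finds a -20.7 kcal/mol reaction energy in electronic energy between the minima at the two ends of the path at ωB97M-V/def2-TZVP//B3LYP-D3(BJ)/def2-SVP in the gas phase. The same path shows a -12.5 kcal/mol reaction energy in electronic energy between the minima at the two ends of the path at B3LYP-D3(BJ)/def2-SVP in the gas phase.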